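`[H]/[N:1]=[CH:4]/[CH:5](C)[C:2](C)(O)[OH:6]`

Note to self, start from the groups at the reacting atoms. C2 carries a methyl group and two hydroxyl groups, one of them made up of O6 and H6, so C2 is the carbon of a geminal diol. Its neighbour C5 carries a methyl group and a hydrogen. C5 is also bonded to C4, the imine carbon, which has one hydrogen and a double bond to N1, and N1 bears one hydrogen of its own. The reaction as drawn: `[H]/[N:1]=[CH:4]/[CH:5](C)[C:2](C)(O)[OH:6]>>C[C:2](O)=[O:6].C/[CH:5]=[CH:4]/[NH2:1]`. The class of this step gathers steps that start from one molecule, drawn from a public data set and recomputed alike, in each of which, as here, a hydrogen-nitrogen bond forms, a carbon-carbon bond breaks, a hydrogen-oxygen bond breaks, a carbon-carbon single bond becomes a double bond, a carbon-oxygen single bond becomes a double bond and a carbon-nitrogen double bond becomes a single bond. The sorting looks at the changing bonds and at which of them share an atom, at nothing beyond in the molecule; the members hold up to 10 non-hydrogen atoms.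

H6 passes from O6 to N1: O6-H6 breaks and N1-H6 forms. C2-C5 breaks as well, and one molecule becomes two. C2-O6 rises to a double bond, C4-C5 rises to a double bond, and N1-C4 drops to a single bond. At the saddle point the reacting atoms N1, C4, C5, C2, O6 and H6 form a ring of six atoms. One product is acetic acid, `C[C:2](=[O:6])O`, with C2 now a carboxyl carbon. The other is the enamine `C/[CH:5]=[CH:4]/[NH2:1]`, where N1 is now an amino nitrogen bearing the former H6, and C4 and C5 are the two alkene carbons, drawn with the amino and methyl groups trans.

Counted from the minimum at the reactant end of the path: electronic energies, gas phase, geometries from B3LYP-D3(BJ)/def2-SVP throughout. This step's barrier reads 22.8 kcal/mol at B3LYP-D3(BJ)/def2-SVP and 28.2 kcal/mol at ωB97M-V/def2-TZVP, a move by +5.4 kcal/mol. Over 31 steps of the class, computed alike, that change has a median of +5.1 kcal/mol; its middle eight tenths run from +3.4 kcal/mol to +7.3 kcal/mol: this step lies inside that span. The barrier at ωB97M-V/def2-TZVP of a next step computed alike is estimated by its barrier at B3LYP-D3(BJ)/def2-SVP with the class's median added, give or take 2.2 kcal/mol: eight of ten or more of the counted steps lay inside. With nothing added this step's barriers at B3LYP-D3(BJ)/def2-SVP and at ωB97M-V/def2-TZVP lie 5.4 kcal/mol apart; adding the median gives 27.9 kcal/mol and leaves 0.3 kcal/mol: within the allowance. This step belongs to the 31 steps counted.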